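`c1c(-c2c([nH]c(CC3CC3)[c:6]c2OC[CH:4]=[CH2:9])=O)cccc1`

The one bond we have to make is C4-C6: `c1c(-c2c([nH]c(CC3CC3)[c:6]c2OC[CH:4]=[CH2:9])=O)cccc1>>[c:6]12c([nH]c(=O)c(c1OC[C@H:4]2[CH2:9])-c1ccccc1)CC1CC1`. The drawing shows a closure of a five-membered ring by an aryl radical on an allyl group. We look for a bond to break and find none as drawn. C9-C4 is double in the reactant and turns into a single bond in the product, where C9 carries the unpaired electron.

Let us read the surroundings of the reacting atoms. C6 is the ring carbon with the unpaired electron, and it carries no hydrogen. One neighbour of C6 bears the cyclopropylmethyl group; the other bears the oxygen that links the allyl group to the ring. That oxygen reaches C4, the inner alkene carbon, through a methylene group, and C9 is the terminal methylene carbon. The phenyl group stands on the ring carbon next to the one bearing the oxygen.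

So we have some questions on the board. How close are C4 and C6 in the transition state? How far has C9-C4 changed there? How high does the barrier lie, and where does the step finish?

At the saddle point we find C4-C6 at 2.36 Å in the transition structure, with C9-C4 at 1.34 Å at the saddle point. For the alkene carbons we set beside this C9-C4 measuring 1.32 Å at the reactant end of the path and C9-C4 measuring 1.49 Å at the path's product end. The closed ring has C4-C6 of length 1.52 Å at the end of the path.

Now we turn to the energies. Numbers mean gas-phase electronic energy, counted from the reactant-side minimum. OrbMol v2 (a neural network potential) gave both energies and geometries. The step has a barrier of 3.2 kcal/mol. Its balance is a -37.9 kcal/mol reaction energy, from one end of the path to the other. The path was followed from one initial conformer. The potential was fitted to ωB97M-V in def2-TZVPD.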